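The alkyne `[CH:4]#[C:1]CC(C)(C)C` is terminal: C4 carries a single hydrogen, and C1 carries a methylene group, which in turn bears a tert-butyl group. No heteroatom stands on either carbon of the triple bond. The other molecule, `C[S:9][OH:8]`, has a sulfur atom, S9, bonded to a methyl group and to O8, and O8 holds the hydrogen H8. With labels on the reacting atoms, the step is drawn as `CC(C)(C)C[C:1]#[CH:4].C[S:9][OH:8]>>CC(C)(C)C/[CH:1]=[CH:4]/[S@:9](C)=[O:8]`.

Reading across the arrow, H8 has moved from O8 to C1, and S9 has become bonded to C4. Two bonds form, C1-H8 and C4-S9, and one breaks, O8-H8. C1-C4 is drawn as a triple bond on the left and as a double bond on the right. In the product `C[S@:9](=[O:8])/[CH:4]=[CH:1]/CC(C)(C)C`, C1 carries the former H8 and the methylene group, while C4 carries its own hydrogen and S9. The methyl group remains on S9, and O8 remains bonded to S9, now drawn with a double bond. The step drawn here, read from left to right, is a syn addition of a sulfenic acid to an alkyne over five centres, giving the vinyl sulfoxide.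

The saddle point of this step and the minima on both sides were optimised at B3LYP-D3(BJ)/def2-SVP, and every other level here is a single point on those geometries. How high does the saddle point stand above the separated molecules? How far does that number differ when the dispersion term is taken away, and at B3LYP-D3(BJ)/def2-TZVP and M06-2X/def2-TZVP? And what energy lies between the two sides of the drawn step? Unless the sentence names something else, read every energy as electronic energy at B3LYP-D3(BJ)/def2-SVP in the gas phase and every barrier as measured from the separated molecules.

The shifts come ahead of the barriers themselves, beginning with the dispersion term. At B3LYP-D3(BJ)/def2-SVP, in electronic energy, the D3(BJ) dispersion term lowers the barrier, counted from the separated molecules, by 5.6 kcal/mol. Turning to the basis set, going from B3LYP-D3(BJ)/def2-SVP to B3LYP-D3(BJ)/def2-TZVP//B3LYP-D3(BJ)/def2-SVP, in electronic energy in the gas phase, raises the barrier, counted from the separated molecules, by 1.4 kcal/mol. For the remaining level, going from B3LYP-D3(BJ)/def2-SVP to M06-2X/def2-TZVP//B3LYP-D3(BJ)/def2-SVP, in electronic energy in the gas phase, raises the barrier, counted from the separated molecules, by 6.2 kcal/mol. For the barriers themselves, the barrier in electronic energy above the separated molecules in the gas phase, always with the saddle point and the minima on both sides as optimised at B3LYP-D3(BJ)/def2-SVP, comes to 10.8 kcal/mol at B3LYP-D3(BJ)/def2-SVP, 16.4 kcal/mol at B3LYP/def2-SVP, 12.2 kcal/mol at B3LYP-D3(BJ)/def2-TZVP and 17.0 kcal/mol at M06-2X/def2-TZVP.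

Now the two sides of the step, taken in the same order of levels. The calculation gives a reaction energy of -24.5 kcal/mol at B3LYP-D3(BJ)/def2-SVP in the gas phase, in electronic energy, between the separate, relaxed molecules of the two sides. Beside it stands a reaction energy of -18.7 kcal/mol at B3LYP/def2-SVP//B3LYP-D3(BJ)/def2-SVP in the gas phase, in electronic energy, between the separate, relaxed molecules of the two sides. Next comes a reaction energy of -31.2 kcal/mol at B3LYP-D3(BJ)/def2-TZVP//B3LYP-D3(BJ)/def2-SVP in the gas phase, in electronic energy, between the separate, relaxed molecules of the two sides. The series closes with a reaction energy of -26.5 kcal/mol at M06-2X/def2-TZVP//B3LYP-D3(BJ)/def2-SVP in the gas phase, in electronic energy, between the separate, relaxed molecules of the two sides.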